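On seeing `C1CC1[N+:7](=[CH2:4])[O-:8].C[C:9]#[C:6]c1cccc(F)c1>>C[C:9]1=[C:6](c2cccc(F)c2)[CH2:4][N:7](C2CC2)[O:8]1`, a forecaster would think first of the class of the step. As drawn, from left to right, this step is a 1,3-dipolar cycloaddition of a nitrone to an alkyne. Partner A is `[CH2:4]=[N+:7]([O-:8])C1CC1`, which bears C4, N7 and O8, and partner B is `C[C:9]#[C:6]c1cccc(F)c1`, which bears C6 and C9. In partner A, C4 is a methylene end joined by a double bond to N7, N7 bears the cyclopropyl group and a formal positive charge, and O8 bears a formal negative charge. In partner B, C6 and C9 are joined by a triple bond; C6 bears the fluorophenyl ring, with its fluorine in the meta position, and C9 bears the methyl group. Two bonds form, C4-C6 and O8-C9. The product is `C[C:9]1=[C:6](c2cccc(F)c2)[CH2:4][N:7](C2CC2)[O:8]1`, whose ring has five members: O8, N7, C4, C6 and C9. In this ring C4-N7 drops to a single bond, and C6-C9 is a double bond. The fluorophenyl ring stands on the carbon next to the ring methylene, and the methyl group stands on the carbon next to oxygen.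

The forecaster mistook the unsubstituted C4 for the more nucleophilic end of partner A; in a nitrone that end is the oxygen. It reasoned that the ring on C6 could stabilise charge developing there. One would then expect C4-C6 to be the more advanced of the two forming bonds, with a short distance at the transition state, since the bare methylene end should offer no obstruction. The forecaster reasoned that the methyl group on C9 and the lone pairs on oxygen would hold O8-C9 at a longer distance. It thought that the alkyne would be a poor partner, since its new bonds would form at the expense of a triple bond. An internal alkyne with an alkyl group and no activating substituent should not be especially reactive, and the forecaster judged the barrier from that. Both forming bonds should still stand well above their final lengths at the transition state, and the forecaster concluded that this point would be central on the path.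

Now the saddle point itself. The calculation locates a transition state with a single imaginary frequency of 404i cm-1, and the path runs in one stage. At this point the reacting atoms form a ring of five atoms. For the carbon-carbon bond, the optimised structure has C4-C6 at 2.18 Å at the transition state, and the forecast of 2.20 Å for C4-C6 turned out 0.02 Å too long, which counts as a hit. The oxygen side of the ring shows O8-C9 at 2.06 Å; the forecast of 2.32 Å for O8-C9 turned out 0.26 Å too long. The two new bonds settle at C4-C6 at 1.51 Å at the product end of the path and O8-C9 at 1.36 Å.

For the bonding itself, the charges are IAO charges and the bond orders are of Wiberg's kind, in the IAO basis, at B3LYP-D3(BJ)/def2-SVP. The forming bonds show a C4-C6 bond order of 0.34 at the transition state and an O8-C9 bond order of 0.34. Among the bonds of the two partners, the calculation has a C4-N7 bond order of 1.40, a C6-C9 bond order of 2.35 and an N7-O8 bond order of 1.20. Counted over the whole path, C4-C6 stands at 34% of its change in bond order, and O8-C9 stands at 32% of its change in bond order. The two forming bonds have made 33% of their change in bond order on average. The blind forecast that the transition state would be central does not hold: the saddle point is early. As to the balance of the two bonds, C4-C6 and O8-C9 are about equally far along at the transition state, with a synchronicity of 0.97 at the transition state. C4-C6 makes up 62% of the stretching of the two forming bonds in the imaginary mode, and O8-C9 makes up 38% of the stretching of the two forming bonds in the imaginary mode.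

Energy comes next. Here unless something else is named, barriers are counted from the separated molecules and given in electronic energy, in the gas phase, at ωB97M-V/def2-TZVP//B3LYP-D3(BJ)/def2-SVP. Partner A enters with the HOMO of partner A at -6.1 eV at B3LYP-D3(BJ)/def2-SVP and the LUMO of partner A at -0.7 eV at B3LYP-D3(BJ)/def2-SVP. Partner B enters with the HOMO of partner B at -6.4 eV at B3LYP-D3(BJ)/def2-SVP and the LUMO of partner B at -1.1 eV at B3LYP-D3(BJ)/def2-SVP. The gap from the HOMO of partner B to the LUMO of partner A at B3LYP-D3(BJ)/def2-SVP, 5.7 eV, is larger than the gap from the HOMO of partner A to the LUMO of partner B at B3LYP-D3(BJ)/def2-SVP, 5.0 eV. Reshaping the partners costs energy: the electronic distortion energy of partner A at B3LYP-D3(BJ)/def2-SVP in the gas phase, 13.2 kcal/mol, and that of partner B, 12.7 kcal/mol, are about the same. The contact between them brings an electronic interaction energy of -15.9 kcal/mol between the two distorted partners at the transition state at B3LYP-D3(BJ)/def2-SVP in the gas phase. The step as a whole carries a reaction energy of -51.5 kcal/mol at ωB97M-V/def2-TZVP//B3LYP-D3(BJ)/def2-SVP in the gas phase, in electronic energy, between the separate, relaxed molecules of the two sides. A first figure for the climb is a barrier of 9.9 kcal/mol at B3LYP-D3(BJ)/def2-SVP in the gas phase, in electronic energy, above the separated molecules. The reference figure is a barrier of 13.8 kcal/mol at ωB97M-V/def2-TZVP//B3LYP-D3(BJ)/def2-SVP in the gas phase, in electronic energy, above the separated molecules. The blind forecast of 19.5 kcal/mol for the barrier in electronic energy above the separated molecules at ωB97M-V/def2-TZVP//B3LYP-D3(BJ)/def2-SVP in the gas phase turned out 5.7 kcal/mol too high.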